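`C/[N+:2]([CH2-:3])=[CH:1]\C#N.FC(F)(F)C(F)(F)[CH:8]=[CH2:7]`

On seeing the structures, the forecaster thought of a three-atom unit adding across a double bond. The unit runs from C3 through N2 to C1, and the double bond is C7-C8. The drawn product is a five-membered ring holding one nitrogen. C1-C7 forms and C3-C8 forms, and nothing breaks as drawn. To fix the names, partner A is `[CH2-:3]/[N+:2](C)=[CH:1]/C#N`, which bears C1, N2 and C3, and partner B is `[CH2:7]=[CH:8]C(F)(F)C(F)(F)F`, which bears C7 and C8.

What would the two ends of each partner do? The forecaster reasoned that the cyano group on C1 would spread out the negative character there and would steady the whole dipole. It thought that the methylene end C3 would be the livelier terminus. The forecaster judged that C7 would be the open end of the alkene and that C8 would be harder to reach beside the pentafluoroethyl group. From this it expected the contact at C1-C7 to be the shorter one and that at C3-C8 to be the longer one.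

Where on the path would the saddle point lie? The forecaster argued that two sigma bonds replacing two pi bonds should release much energy, so the transition state should come early with both new bonds still long.

How high would the climb be? The forecaster reasoned that a steadied dipole and an alkene activated only by induction should leave a real barrier in enthalpy.

Now to the optimised saddle point, which has the exo shape and shows a single imaginary frequency of 233i cm-1. The geometry is taken bond by bond.

At the cyano-bearing end, the calculation finds C1-C7 measuring 2.41 Å at the transition state. On that distance, the forecast of 2.20 Å for C1-C7 came out 0.21 Å too short.

At the methylene end, the same structure has C3-C8 measuring 2.48 Å. The forecast of 2.42 Å for C3-C8 came out 0.06 Å too short, which counts as a hit.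

How far have the two new bonds come? A convention is needed for this: by bond order is meant the Wiberg bond order in the IAO basis, by charge the IAO charge, at B3LYP-D3(BJ)/def2-SVP. By that count C1-C7 has covered 21% of the way to its product bond order at the transition state, and C3-C8 has covered 19% of the way to its product bond order. Over the pair, the two forming bonds have made 20% of their change in bond order on average. In the vibration that carries the system over the saddle, of the stretching of the two forming bonds in the imaginary mode, C1-C7 makes up 50%. As to the place of the saddle point on the path, the blind forecast that the transition state would be early holds: this is an early transition state.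

Which way does charge move between the partners? The orbital energies are compared at the outset: the gap from the HOMO of partner B to the LUMO of partner A at B3LYP-D3(BJ)/def2-SVP, 7.0 eV, is larger than the gap from the HOMO of partner A to the LUMO of partner B at B3LYP-D3(BJ)/def2-SVP, 4.2 eV. At the saddle point itself, partner A has given up 0.14 e of charge at the transition state.

What does it cost to bend the two molecules into shape, and what comes back? For the energies, the level is PBE0-D3(BJ)/def2-TZVP//B3LYP-D3(BJ)/def2-SVP in the gas phase and the energies are given in enthalpy, unless something else is named; a barrier is counted from the separated molecules. On the cost side, the electronic distortion energy of partner B at B3LYP-D3(BJ)/def2-SVP in the gas phase, 4.3 kcal/mol, is smaller than that of partner A, 6.0 kcal/mol. Against this the calculation sets an electronic interaction energy of -17.1 kcal/mol between the two distorted partners at the transition state at B3LYP-D3(BJ)/def2-SVP in the gas phase.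

What is released at the end of the path? The ring closure comes with a reaction energy in enthalpy between the separate, relaxed molecules of the two sides at PBE0-D3(BJ)/def2-TZVP//B3LYP-D3(BJ)/def2-SVP in the gas phase that comes to -60.1 kcal/mol.

What remains is the height of the saddle point itself. Two other functionals are asked for comparison, and one yields a -2.1 kcal/mol barrier in enthalpy above the separated molecules at M06-2X/def2-TZVP//B3LYP-D3(BJ)/def2-SVP in the gas phase. The other yields a -2.2 kcal/mol barrier in enthalpy above the separated molecules at ωB97M-V/def2-TZVP//B3LYP-D3(BJ)/def2-SVP in the gas phase. The reference treatment arrives at a -3.2 kcal/mol barrier in enthalpy above the separated molecules at PBE0-D3(BJ)/def2-TZVP//B3LYP-D3(BJ)/def2-SVP in the gas phase. For this quantity, the blind forecast of 13.0 kcal/mol for the barrier in enthalpy above the separated molecules at PBE0-D3(BJ)/def2-TZVP//B3LYP-D3(BJ)/def2-SVP in the gas phase came out 16.2 kcal/mol too high.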